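Student: If I carry this saddle point over to other levels of theory, how high is the barrier at each of them?

Tutor: Begin with the bonds to be made and broken in `CC(C)(C)[C@@:3]1(C)[CH:7]=[CH:1][CH2:9][S:8]1(=O)=O>>CC(C)(C)/[C:3](C)=[CH:7]\[CH:1]=[CH2:9].O=[S:8]=O`: C3-S8 and C9-S8 break, C3-C7 rises to a double bond, C1-C9 rises to a double bond, and C7-C1 drops to a single bond. As drawn, from left to right, this step is a cheletropic loss of sulfur dioxide from a 3-sulfolene to a diene.

Look at the reactant as drawn. Its five-membered ring holds S8 with two oxygens, C3 with a methyl and a tert-butyl group, the double bond C7-C1, and the methylene carbon C9. The saddle point and the minima on both sides were optimised at B3LYP-D3(BJ)/def2-SVP, and every other level here is a single point on those optimised structures. That leaves two open questions. What height does the saddle point have at the level that found it? And what do the other levels make of the same structures?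

Before any number, the convention: energies are given in electronic energy at B3LYP-D3(BJ)/def2-SVP in the gas phase, unless something else is named, and a barrier is counted from the reactant at its lowest located minimum.

The calculation starts from a barrier in electronic energy above the reactant at its lowest located minimum at B3LYP-D3(BJ)/def2-SVP in the gas phase that comes to 26.6 kcal/mol. With the dispersion term left out, the same structures carry a barrier in electronic energy above the reactant at its lowest located minimum at B3LYP/def2-SVP//B3LYP-D3(BJ)/def2-SVP in the gas phase that comes to 25.5 kcal/mol. With that term restored and another basis set in place, the saddle point stands at a barrier in electronic energy above the reactant at its lowest located minimum at B3LYP-D3(BJ)/6-31G(d)//B3LYP-D3(BJ)/def2-SVP in the gas phase that comes to 28.2 kcal/mol. Two further levels differ in both functional and basis set. The first of these comes out with a barrier in electronic energy above the reactant at its lowest located minimum at PBE0-D3(BJ)/def2-TZVP//B3LYP-D3(BJ)/def2-SVP in the gas phase that comes to 38.9 kcal/mol. The second brings a barrier in electronic energy above the reactant at its lowest located minimum at ωB97X-D/6-311+G(d,p)//B3LYP-D3(BJ)/def2-SVP in the gas phase that comes to 36.4 kcal/mol.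

Now the far side of the step, where the diene and sulfur dioxide stand apart. Taking the levels in the same order, the calculation opens with a reaction energy in electronic energy between the separate, relaxed molecules of the two sides at B3LYP-D3(BJ)/def2-SVP in the gas phase that comes to 13.0 kcal/mol. Leaving out the dispersion term yields a reaction energy in electronic energy between the separate, relaxed molecules of the two sides at B3LYP/def2-SVP//B3LYP-D3(BJ)/def2-SVP in the gas phase that comes to 1.8 kcal/mol. The change of basis set comes with a reaction energy in electronic energy between the separate, relaxed molecules of the two sides at B3LYP-D3(BJ)/6-31G(d)//B3LYP-D3(BJ)/def2-SVP in the gas phase that comes to 14.3 kcal/mol. The next level has a reaction energy in electronic energy between the separate, relaxed molecules of the two sides at PBE0-D3(BJ)/def2-TZVP//B3LYP-D3(BJ)/def2-SVP in the gas phase that comes to 25.2 kcal/mol. The remaining one carries a reaction energy in electronic energy between the separate, relaxed molecules of the two sides at ωB97X-D/6-311+G(d,p)//B3LYP-D3(BJ)/def2-SVP in the gas phase that comes to 14.7 kcal/mol.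

How far, then, does each barrier stand from the one at the geometry's own level? For the dispersion term itself, at B3LYP-D3(BJ)/def2-SVP, in electronic energy, the D3(BJ) dispersion term raises the barrier, counted from the reactant at its lowest located minimum, by 1.2 kcal/mol. For the change of basis set, set against B3LYP-D3(BJ)/def2-SVP, B3LYP-D3(BJ)/6-31G(d)//B3LYP-D3(BJ)/def2-SVP raises the barrier, counted from the reactant at its lowest located minimum, by 1.6 kcal/mol, both in electronic energy in the gas phase. Turning to the two levels that differ in both functional and basis set, set against B3LYP-D3(BJ)/def2-SVP, PBE0-D3(BJ)/def2-TZVP//B3LYP-D3(BJ)/def2-SVP raises the barrier, counted from the reactant at its lowest located minimum, by 12.2 kcal/mol, both in electronic energy in the gas phase. And for the remaining level, set against B3LYP-D3(BJ)/def2-SVP, ωB97X-D/6-311+G(d,p)//B3LYP-D3(BJ)/def2-SVP raises the barrier, counted from the reactant at its lowest located minimum, by 9.8 kcal/mol, both in electronic energy in the gas phase.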